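Hydrogen atoms and one ether side chain are all that sit on the reacting carbons of `[CH:3]#[N+:1][CH2-:7].CC(C)OC[C:5]#[CH:2]>>CC(C)OC[C:5]1=[CH:2][CH:3]=[N:1][CH2:7]1`. As drawn, from left to right, this step is a 1,3-dipolar cycloaddition of a nitrile ylide to an alkyne. The left-hand molecule is a three-atom chain of C3, N1 and C7. C3 bears one hydrogen and is triple-bonded to N1, which carries a formal positive charge. C7 is a methylene end with a formal negative charge, singly bonded to N1. The right-hand molecule is a terminal alkyne. Its triple bond joins C2, which bears one hydrogen, to C5, which bears the isopropoxymethyl group: a methylene carbon, then the ether oxygen, then the isopropyl group. Two carbon-carbon bonds form in this step: C3-C2 forms at the terminal alkyne carbon, and C7-C5 forms at the carbon that bears the side chain. C2-C5 drops to a double bond. The new ring has five members, N1, C3, C2, C5 and C7, and every atom in it is formally neutral; the triple bond at nitrogen is now a double bond, and C7 is a ring methylene bridging N1 and C5. In this class two molecules meet at the saddle point; its barriers here are measured from the separated molecules, at B3LYP-D3(BJ)/def2-SVP, on that level's own geometries and harmonic frequencies, each gas ideal at 1 atm, 298.15 K. Three terms lead from the electronic barrier to the free energy of activation: zero-point energy, thermal enthalpy, and minus the temperature times the entropy, each as a change. This step's barrier goes from 5.5 kcal/mol in electronic energy to 17.6 kcal/mol in free energy: by +12.1 kcal/mol. At the saddle point the two partners travel and tumble as one body; the free motion that is lost shows in the entropy term, +11.5 kcal/mol by itself. Over 167 counted steps of the class: a median correction of +12.6 kcal/mol, +11.6 kcal/mol to +13.7 kcal/mol for four in five; this step's correction lies inside that range. On a further step of the class add 12.6 kcal/mol to the electronic barrier and keep a margin of 1.1 kcal/mol: that held in at least four of five counted steps. Here: 5.5 kcal/mol plus 12.6 kcal/mol makes 18.1 kcal/mol, against 17.6 kcal/mol computed: 0.5 kcal/mol apart, inside the margin.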